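`CO/[CH:1]=[CH:6]/[CH:4]=[CH:7]/C.N#C[CH:5]=[CH2:3]>>CO[C@H:1]1[CH:6]=[CH:4][C@@H:7](C)[C@H:5](C#N)[CH2:3]1`

`C/[CH:7]=[CH:4]/[CH:6]=[CH:1]/CO.N#C[CH:5]=[CH2:3]>>C[C@H:7]1[CH:4]=[CH:6][C@@H:1](CO)[CH2:3][C@@H:5]1C#N`

Read from left to right, both reactions drawn here are of one class: each is a Diels-Alder reaction.

The single change between the two structures is the group on C1: the methoxy member carries a methoxy group there, the hydroxymethyl member a hydroxymethyl group. In the methoxy member C1 is bonded to an oxygen that bears a methyl group; in the hydroxymethyl member C1 is bonded to a carbon that bears a hydroxyl group. Everything else is shared. Each diene is an open chain running C1, C6, C4, C7, with double bonds C6-C1 and C7-C4 and a methyl group on C7. The partner in both reactions is one small alkene with its double bond at C5-C3, a cyano group on C5, and C3 as a methylene end. Two bonds form: C7-C5 and C1-C3. No bond breaks. C6-C1, C7-C4 and C5-C3 each drop to a single bond, and C4-C6 rises to a double bond. The changed group stands on C1, an end of the new bond C1-C3. Each product is a cyclohexene, a ring of six carbons with its double bond at C4-C6. It carries the methyl group on C7, the cyano group on C5, and the methoxy or hydroxymethyl group on C1.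

The barriers are told in electronic energy, all of them at B3LYP-D3(BJ)/def2-SVP; two barriers that lie 1.0 kcal/mol or less apart count as too close to call; no structure is optimised anew in the solvent model: the geometries are the gas-phase ones; either member's barrier starts from the separated molecules.

The methoxy member comes to a barrier of 13.4 kcal/mol in the gas phase, the hydroxymethyl member to one of 11.6 kcal/mol: the two lie 1.8 kcal/mol apart, and the hydroxymethyl member has the lower barrier.

In a conductor-like polarizable continuum model of toluene the calculation gives 13.6 kcal/mol for the methoxy member and 11.6 kcal/mol for the hydroxymethyl member, a gap of 2.0 kcal/mol with the hydroxymethyl member as the lower.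

With the change of medium the methoxy member's barrier moves by +0.2 kcal/mol and the hydroxymethyl member's by 0.0 kcal/mol; taken as the hydroxymethyl member's barrier less the methoxy member's, the gap is -1.8 kcal/mol in the gas phase and -2.0 kcal/mol in the conductor-like model of toluene, a move of 0.2 kcal/mol.

Across 3,493 counted pairs of 3,736 reactions in this class, a gap moves by 0.2 kcal/mol in the median where a barrier moves by 0.4 kcal/mol (sizes alone), and by 0.5 kcal/mol or less in eight pairs of ten; 2,041 of the pairs have a gap that is called in the gas phase: in the conductor-like model of toluene the order is kept in 1,891 of these, turned round in none and too close to call in 150; this pair is among those counted.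

Turning to a further pair of the class, carry the gap over from the gas phase to the conductor-like model of toluene unchanged and allow 0.5 kcal/mol, which covers eight cases of ten; the barriers themselves move at least twice as far: 0.4 kcal/mol in the median against 0.2 kcal/mol; how true the continuum model is lies outside these numbers.

For this pair the gap's move is 0.2 kcal/mol: within the 0.5 kcal/mol of eight in ten; the hydroxymethyl member has the lower barrier in the gas phase and in the conductor-like model of toluene alike: the order holds.

How often such an estimate holds was counted on some computed cases of the class; for further cases it may hold less often.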